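Look at this reaction with me: `COc1ccc([C:5]2=[CH:8][CH2:9][C:3](=O)[O:2][C@@H:4]2C)cc1>>COc1ccc(/[C:5]([CH:8]=[CH2:9])=[CH:4]/C)cc1.O=[C:3]=[O:2]`. What sits on the reacting atoms? C5 carries the para-methoxyphenyl group, and C4 carries a methyl group and one hydrogen. C4 is the ring carbon bonded to O2, and O2 is the ring oxygen of an ester group whose carbonyl carbon is C3. Next to C3 stands C9, a methylene carbon. C9 is bonded to C8, which bears one hydrogen and is joined to C5 by the only double bond in the ring. Count round the ring: C5, C8, C9, C3, O2, C4. That makes six atoms, closed by the bond from C4 back to C5, so you are looking at a six-membered cyclic ester with an alkene in it.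

What has to happen to get from left to right? Go through the two sides atom by atom. On the right, C3 and O2 are still bonded to each other and have left with the carbonyl oxygen as carbon dioxide, `O=[C:3]=[O:2]`. So two bonds break, C9-C3 and C4-O2, and no bond forms between atoms that were apart. And the atoms that lose those partners? C9-C8 rises to a double bond, which makes C9 the methylene end of the chain. C5-C4 rises to a double bond, which leaves C4 as an alkene carbon still holding its methyl group. C8-C5 drops to a single bond between the two new double bonds. On the carbon dioxide side, O2-C3 rises to a double bond. The four ring carbons C9, C8, C5 and C4 stay in one chain, and that chain is the diene `[CH2:9]=[CH:8]/[C:5](=[CH:4]\C)c1ccc(OC)cc1`, with the aryl group still on C5.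

How high is the saddle point between `COc1ccc(C2=CCC(=O)O[C@@H]2C)cc1` and these two products?

Energies are electronic, at B3LYP-D3(BJ)/def2-SVP; the barrier is counted from the minimum at the reactant end of the path; each number in a solvent rests on single points at the gas-phase geometries and is set against the gas phase; 0.5 kcal/mol or less counts as about the same.

For the loss of carbon dioxide, the calculation finds a barrier of 45.2 kcal/mol in the gas phase.

For acetonitrile, the conductor-like model lowers the barrier by 1.9 kcal/mol; SMD lowers it by 1.5 kcal/mol.

For toluene, the conductor-like model lowers the barrier by 1.0 kcal/mol; SMD lowers it by 0.7 kcal/mol.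

Of the two solvents in the conductor-like model, acetonitrile gives the lower barrier, by 0.9 kcal/mol.

By charge is meant the IAO charge.

As drawn, the labelled atoms are C3, the carbonyl carbon of the ester group; O2, its ring oxygen; C4, the ring carbon with the methyl group; C5, the ring carbon with the aryl group; C8, the alkene carbon with one hydrogen; and C9, the methylene carbon; at them C9-C3 and C4-O2 break, O2-C3, C5-C4 and C9-C8 rise to double bonds, and C8-C5 drops to a single bond.

At the transition state the labelled atoms bear about as much charge, signs aside, as at the reactant end of the path.

In every 100 steps computed alike whose labelled atoms bear about as much charge, signs aside, at the transition state, acetonitrile in the conductor-like model lowers the barrier in 46, raises it in 18 and leaves it about the same in 36: this step belongs to the 46 with the lower barrier; in SMD acetonitrile lowers this step's barrier.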